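`COC(=O)[C@@H]1C[C@H:1]2[N:8]=[N:4][C@:6]1(C)[N:3]=[N:2]2>>COC(=O)[C@@H]1C[CH:1]=[N:8][N:4]=[C:6]1C.[N:2]#[N:3]`

`CC(C)O[C@@H]1C[C@H:1]2[N:8]=[N:4][C@:6]1(C)[N:3]=[N:2]2>>CC(C)O[C@@H]1C[CH:1]=[N:8][N:4]=[C:6]1C.[N:2]#[N:3]`

One class holds both reactions shown: taken from left to right as drawn, either one is a retro-Diels-Alder loss of dinitrogen from the bridged adduct of an azine and an alkene or allene.

The methoxycarbonyl member and the isopropoxy member share one bicyclic core on the left-hand side. Its bridgeheads are C1, which carries a hydrogen, and C6, which carries a methyl group. Three bridges join them: the nitrogen atoms N8 and N4 with a double bond between them, the nitrogen atoms N2 and N3 with a double bond between them, and a two-carbon bridge of a methylene group and a methine carbon, the methine carbon being bonded to C6. The right-hand side of each reaction holds two molecules: dinitrogen and a six-membered ring with two adjacent nitrogen atoms. Two bonds break, C6-N3 and N2-C1. N2 and N3 stand on the right-hand side as dinitrogen, with N3-N2 a triple bond. C1-N8 rises to a double bond, C6-N4 rises to a double bond, and N8-N4 drops to a single bond. The changed group stands on the methine carbon: a methoxycarbonyl group, bonded through its carbonyl carbon, in the methoxycarbonyl member, and an isopropoxy group, bonded through its oxygen, in the isopropoxy member. On each side that carbon is next to C6 and two bonds away from C1.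

A reaction energy is, for both members, the difference between the separate, relaxed molecules of the two sides, left-hand side subtracted from right-hand side; lower means more negative or less positive, and a lower member is named only where the two differ by more than 1.0 kcal/mol; gas phase and electronic energy are common to the four reaction energies; at neither level is a structure relaxed again: reactants and products stand as optimised at B3LYP-D3(BJ)/def2-SVP.

At B3LYP/def2-SVP the reaction energy of the methoxycarbonyl member is -39.0 kcal/mol and that of the isopropoxy member -38.1 kcal/mol: too close to call, the difference being 0.9 kcal/mol.

The methoxycarbonyl member has a reaction energy of -33.6 kcal/mol at B3LYP-D3(BJ)/def2-SVP, the isopropoxy member one of -32.5 kcal/mol: the methoxycarbonyl member is lower in reaction energy by 1.1 kcal/mol.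

The difference, the isopropoxy member's reaction energy less the methoxycarbonyl member's, is itself a reaction energy: that of a formal exchange, the isopropoxy member's reaction run forwards and the methoxycarbonyl member's run backwards.

The methoxycarbonyl member's reaction energy shifts by +5.4 kcal/mol between B3LYP/def2-SVP and B3LYP-D3(BJ)/def2-SVP; the isopropoxy member's shifts by +5.6 kcal/mol; the difference between the two changes by 0.2 kcal/mol, from +0.9 kcal/mol to +1.1 kcal/mol.

From 385 reactions of this class 416 pairs were formed and counted: a pair's difference changes by a median of 0.3 kcal/mol, against 5.3 kcal/mol for a reaction energy alone, both as sizes; in eight pairs out of ten the change is 0.6 kcal/mol or less; a lower member can be named at B3LYP/def2-SVP in 199 pairs: at B3LYP-D3(BJ)/def2-SVP the same member is lower in 170, the other in none, and the call is too close in 29; this pair is one of the pairs counted for the class.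

For one more pair from the class, no correction is applied: the difference at B3LYP/def2-SVP is taken over at B3LYP-D3(BJ)/def2-SVP, and eight times out of ten that misses by 0.6 kcal/mol or less; in 170 of the 199 ranked pairs the lower member stays the same; for a single reaction energy the median shift is 5.3 kcal/mol: at least twice a difference's 0.3 kcal/mol; the accuracy of either level is not what these counts test.

In this pair the difference changes by 0.2 kcal/mol, within the rule's 0.6 kcal/mol; the call is too close at B3LYP/def2-SVP; at B3LYP-D3(BJ)/def2-SVP the lower reaction energy belongs to the methoxycarbonyl member.

How often such an estimate holds was counted on some computed cases of the class; for further cases it may hold less often.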